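`C/[CH:9]=[CH:7]/[N-:8][N+:3]#[C:6]C1CC1`

A cyclopropyl group sits on C6 and a methyl group on C9 in `C/[CH:9]=[CH:7]/[N-:8][N+:3]#[C:6]C1CC1>>C[C@@H:9]1[CH:7]=[N:8][N:3]=[C:6]1C1CC1`. As drawn, from left to right, this step is a 1,5-electrocyclisation of an N-vinyl nitrile imine. The reactant is an open chain. C9 carries the methyl group and one hydrogen and is double-bonded to C7, with the methyl group and N8 drawn trans across that double bond. C7 is bonded to N8, which bears a formal negative charge, and N8 is bonded to N3, which bears a formal positive charge and is triple-bonded to C6. The product is a neutral five-membered ring of C6, C9, C7, N8 and N3. C6-C9 is the new bond, and it closes that ring. C7-C9 drops to a single bond, and N8-C7 rises to a double bond. C6-N3, triple on the reactant side, is double on the product side. No atom leaves its partner. In the product, C9 bears hydrogen, the methyl group, C6 and C7, and it is drawn with a defined configuration. The energies are electronic, in the gas phase; one set of geometries, optimised at B3LYP-D3(BJ)/def2-SVP, serves both levels; each reaction energy is taken between the reactant and the product, each at its lowest located minimum. At B3LYP-D3(BJ)/def2-SVP this step's reaction energy is -36.3 kcal/mol; at ωB97M-V/def2-TZVP it is -48.8 kcal/mol: a shift of -12.5 kcal/mol. Within the class, over 153 counted steps, the median shift is -11.4 kcal/mol and eight of ten fall between -12.7 kcal/mol and -10.4 kcal/mol; this step is among those counted and lies inside that span. With a further step of this class in hand, its reaction energy at B3LYP-D3(BJ)/def2-SVP less 11.4 kcal/mol stands for the one at ωB97M-V/def2-TZVP, allowing 1.3 kcal/mol, that span's farthest reach from its median; that margin is on the change of level alone. Applied to this step, the rule turns -36.3 kcal/mol into -47.7 kcal/mol (less 11.4 kcal/mol), against -48.8 kcal/mol at ωB97M-V/def2-TZVP; the two values lie 1.1 kcal/mol apart, inside the margin; the rule aside, 12.5 kcal/mol separates the value at B3LYP-D3(BJ)/def2-SVP from the value at ωB97M-V/def2-TZVP.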